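Student: when someone quotes the barrier of this allylation, which number do they mean?

Tutor: Start with the two molecules as drawn, `[CH2:8]=[CH:6][CH2:1][B:5]1OCCO1` and `CC[CH:7]=[O:4]`. B5 sits in a five-membered ring between two oxygen atoms and carries the allyl chain through C1. C6 is the middle carbon of that chain and C8 its unsubstituted methylene end. In the aldehyde, C7 bears an ethyl group and is doubly bonded to O4. To reach `[CH2:1]=[CH:6][CH2:8][C@H:7](CC)[O:4][B:5]1OCCO1`, C8-C7 forms, B5-O4 forms and C1-B5 breaks. C6-C1 rises to a double bond, C8-C6 drops to a single bond, and O4-C7 drops to a single bond. At the transition state the reacting atoms form a ring of six atoms, a chair.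

The forecaster reasoned that the empty orbital on boron would take up the aldehyde oxygen early and polarise the carbonyl group. It reasoned that the two ring oxygens should weaken this pull by donating to boron, and that the ethyl group would add a little to the climb. For the reaction energy, the forecaster argued that a new carbon-carbon bond and a very strong boron-oxygen bond would outweigh what is given up.

Now a convention is needed: unless something else is named, an energy here is an electronic energy at ωB97M-V/def2-TZVP on geometries from B3LYP-D3(BJ)/def2-SVP in the gas phase, and a barrier is counted from the separated molecules. On these terms the saddle point shows a barrier in electronic energy above the separated molecules at ωB97M-V/def2-TZVP//B3LYP-D3(BJ)/def2-SVP in the gas phase that comes to 6.8 kcal/mol. As for that height, the blind forecast of 13.0 kcal/mol for the barrier in electronic energy above the separated molecules at ωB97M-V/def2-TZVP//B3LYP-D3(BJ)/def2-SVP in the gas phase came out 6.2 kcal/mol too high. The product side lies at a reaction energy in electronic energy between the separate, relaxed molecules of the two sides at ωB97M-V/def2-TZVP//B3LYP-D3(BJ)/def2-SVP in the gas phase that comes to -40.6 kcal/mol. The blind forecast of -30.0 kcal/mol for the reaction energy in electronic energy between the separate, relaxed molecules of the two sides at ωB97M-V/def2-TZVP//B3LYP-D3(BJ)/def2-SVP in the gas phase came out 10.6 kcal/mol too high.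

That was the bare electronic energy, and other kinds stand beside it. With zero-point energy, the calculation finds a barrier in electronic energy with zero-point energy above the separated molecules at ωB97M-V/def2-TZVP//B3LYP-D3(BJ)/def2-SVP in the gas phase that comes to 9.1 kcal/mol. The next kind brings a barrier in enthalpy above the separated molecules at ωB97M-V/def2-TZVP//B3LYP-D3(BJ)/def2-SVP in the gas phase that comes to 7.7 kcal/mol. The harmonic treatment then yields a barrier in free energy (harmonic, 1 atm) above the separated molecules at ωB97M-V/def2-TZVP//B3LYP-D3(BJ)/def2-SVP in the gas phase that comes to 25.1 kcal/mol. In the treatment of low modes after Grimme, each vibration's entropy lies between that of a harmonic oscillator and that of a free rotor, closer to the rotor the softer the vibration, while zero-point energy and enthalpy stay harmonic. With it one obtains a barrier in free energy (low modes after Grimme, 1 atm) above the separated molecules at ωB97M-V/def2-TZVP//B3LYP-D3(BJ)/def2-SVP in the gas phase that comes to 24.2 kcal/mol. Changing the standard state of the harmonic value leads to a barrier in free energy (harmonic, 1 M) above the separated molecules at ωB97M-V/def2-TZVP//B3LYP-D3(BJ)/def2-SVP in the gas phase that comes to 23.3 kcal/mol.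

Last comes the starting point of the count. The two partners form a complex on the way to the saddle point, and from there the same saddle point has a barrier in electronic energy above the complex of the two partners at ωB97M-V/def2-TZVP//B3LYP-D3(BJ)/def2-SVP in the gas phase that comes to 12.2 kcal/mol. On the geometry level itself, counted from the complex of the two partners the barrier in electronic energy at B3LYP-D3(BJ)/def2-SVP in the gas phase is 7.6 kcal/mol higher than counted from the separated molecules. The depth of the complex is no sharp number here: in a double-zeta basis close partners borrow each other's basis functions, and that lowers both the complex and the transition state by a few kcal/mol against the separated molecules.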